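Take the drawing in front of you and read it atom by atom: `O=[C:2]=[CH:1]F.COC(=O)[CH:4]=[O:6]>>COC(=O)[C@@H:4]1[C@@H:1](F)[C:2](=O)[O:6]1`. What sits on the reacting atoms? On the left you have `O=[C:2]=[CH:1]F`. Its C1 carries one fluorine and one hydrogen, and its C2 carries only an oxygen, joined to it by a double bond. The partner is `COC(=O)[CH:4]=[O:6]`. Its C4 carries one hydrogen and the methyl ester group, attached through the ester's carbonyl carbon, and O6 is the aldehyde oxygen, bonded to C4 alone. So one molecule has fluorine directly on a reacting carbon, and the other has an ester group directly on a reacting carbon. On the right stands `COC(=O)[C@@H:4]1[C@@H:1](F)[C:2](=O)[O:6]1`.

The step drawn here, read from left to right, is a [2+2] cycloaddition of a ketene with a carbonyl compound to a beta-lactone.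

Which bonds have to change? Follow the labels across the arrow. C1 meets C4, and C1-C4 forms as a new carbon-carbon bond. C2 meets O6, and C2-O6 forms as a new carbon-oxygen bond. And the bonds that were already there? C1-C2 drops to a single bond. C4-O6 drops to a single bond. Does anything come apart? No: as drawn, each old double bond survives as a single bond, and all four labelled atoms stay connected.

Now count the ring in the product: it has four members, three carbons and one oxygen. Walk round it and you pass C1, C2, O6 and C4, and then you are back at C1.

Where have the groups gone? Each one stays on the atom that brought it. C1 still holds its fluorine and its hydrogen, and it is now bonded to C2 and C4 as well. C4 still holds its hydrogen and the methyl ester group, and it is now bonded to O6 and C1. The oxygen on C2 keeps its double bond and stands outside the ring, so C2 is bonded to that oxygen, to C1 and to O6. You can also see that the drawing gives a defined configuration at C1 and at C4, the two neighbouring ring carbons that carry the fluorine and the ester group.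

Energies are electronic, at B3LYP-D3(BJ)/def2-SVP in the gas phase, counted from the complex of the two partners; how far a bond has come means the share made of its change in Wiberg bond order between the path's two ends. The barrier comes to 14.3 kcal/mol, the reaction energy to -38.4 kcal/mol. At the saddle point C1-C4 measures 2.37 Å (bond order 0.24) and C2-O6 measures 1.91 Å (bond order 0.33). There the two forming bonds have come 28% of their way on the mean; in its class, 342 steps computed alike, the median is 34% and eight of ten lie between 29% and 41%: this step lies at the lower edge of that span, within a point of its end. These steps split at their median reaction energy, -30.7 kcal/mol: the more downhill half has its saddle points at a median of 32%, the other half at 36%: 4 points apart, the more downhill half the less far along, but step by step the tie is weak (a correlation of +0.33 between reaction energy and progress; under +0.50): in this class the two halves do not part clearly; this step is of the more downhill half. Three classes, computed alike and ordered by their median reaction energies, each with that median and, behind it, the median of how far the bonds have come at its saddle points: 78 steps of the kind a Diels-Alder reaction with an alkyne as the dienophile: -54.9 kcal/mol, 29%; this step's own class, 342 steps: -30.7 kcal/mol, 34%; 509 steps of the kind a Cope rearrangement: -2.0 kcal/mol, 49%. A next step of this step's class has 7 points to allow for around the class's median: eight of ten or more of its steps keep within that.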